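I start with what is drawn. The diene is `F/[CH:6]=[CH:4]/[CH:8]=[CH2:3]`. Fluorine sits on C6, at one end of the four-carbon chain. The other end, C3, is a plain methylene end. Between them stand C4 and C8.

The partner is `O=C1C=C(Cl)C(=O)[CH:2]=[CH:9]1`, a six-membered ring with two carbonyl groups. It has two ring double bonds. One carries chlorine. The other, C9-C2, carries only hydrogens, and each of its carbons sits next to a carbonyl group. C9-C2 is the one that reacts.

Now I pair the ends. C3-C9 forms. C6-C2 forms. So the fluorine-bearing carbon ends up attached to C2, and the methylene end to C9. Inside the diene, C3-C8 drops to a single bond and C4-C6 drops to a single bond. C8-C4 rises to a double bond. C9-C2 drops to a single bond. The product is `O=C1C=C(Cl)C(=O)[C@@H:2]2[C@@H:6](F)[CH:4]=[CH:8][CH2:3][C@H:9]12`, with a new six-membered ring joined to the old one along C9-C2.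

At the saddle point the reacting atoms form a ring of six atoms, and the approach is exo.

How high is the barrier? And how does the number depend on the level named with it? A convention comes before any number: unless something else is named, an energy here is an electronic energy at B3LYP-D3(BJ)/def2-SVP in the gas phase, and a barrier is counted from the separated molecules. All geometries were optimised at that level; every other level is a single point on them.

At the geometry's own level I have a 9.8 kcal/mol barrier in electronic energy above the separated molecules at B3LYP-D3(BJ)/def2-SVP in the gas phase. The step ends with a reaction energy of -42.7 kcal/mol in electronic energy between the separate, relaxed molecules of the two sides at B3LYP-D3(BJ)/def2-SVP in the gas phase.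

Next level on my way. The saddle point now stands at a 12.0 kcal/mol barrier in electronic energy above the separated molecules at M06-2X/6-31G(d)//B3LYP-D3(BJ)/def2-SVP in the gas phase. As for the shift, in electronic energy in the gas phase, the change from B3LYP-D3(BJ)/def2-SVP to M06-2X/6-31G(d)//B3LYP-D3(BJ)/def2-SVP raises the barrier, counted from the separated molecules, by 2.3 kcal/mol.

Then the next basis set. Here I find a 13.7 kcal/mol barrier in electronic energy above the separated molecules at M06-2X/6-311+G(d,p)//B3LYP-D3(BJ)/def2-SVP in the gas phase. Against the starting value, in electronic energy in the gas phase, the change from B3LYP-D3(BJ)/def2-SVP to M06-2X/6-311+G(d,p)//B3LYP-D3(BJ)/def2-SVP raises the barrier, counted from the separated molecules, by 3.9 kcal/mol.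

One level remains. The single points there yield a 16.6 kcal/mol barrier in electronic energy above the separated molecules at ωB97M-V/def2-TZVP//B3LYP-D3(BJ)/def2-SVP in the gas phase. For this comparison, in electronic energy in the gas phase, the change from B3LYP-D3(BJ)/def2-SVP to ωB97M-V/def2-TZVP//B3LYP-D3(BJ)/def2-SVP raises the barrier, counted from the separated molecules, by 6.9 kcal/mol.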